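Student: What has to happen for `Fc1cc(F)cc([C:6]#[N+:9][CH2-:8])c1.N#CC[N:4]=[CH2:2]>>N#CC[N:4]1[CH2:8][N:9]=[C:6](c2cc(F)cc(F)c2)[CH2:2]1` to go, and how hard is it?

Tutor: Let us begin with the bonds. C6-C2 forms and C8-N4 forms, which makes two new bonds. No bond breaks outright, but C2-N4 drops to a single bond and C6-N9 drops from a triple to a double bond. The product holds a new ring of five atoms. C6 carries a phenyl ring with two fluorines, and N4 carries a cyanomethyl group, while C2 and C8 are methylene ends. As drawn, from left to right, this step is a 1,3-dipolar cycloaddition of a nitrile ylide to an imine. Partner A is `[CH2-:8][N+:9]#[C:6]c1cc(F)cc(F)c1`, which bears C6, C8 and N9, and partner B is `[CH2:2]=[N:4]CC#N`, which bears C2 and N4.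

That leaves several open questions. Which pairing of filled and empty frontier orbitals has the narrower gap? Here, the gap from the HOMO of partner A to the LUMO of partner B at B3LYP-D3(BJ)/def2-SVP, 4.8 eV, is smaller than the gap from the HOMO of partner B to the LUMO of partner A at B3LYP-D3(BJ)/def2-SVP, 5.8 eV.

How far apart are the reacting atoms at the saddle point? The optimised structure has C6-C2 at 2.18 Å and C8-N4 at 2.53 Å at the transition state, along with a single imaginary frequency of 274i cm-1. To follow each bond from there, note that by bond order is meant the Wiberg bond order in the IAO basis, at B3LYP-D3(BJ)/def2-SVP. The two new bonds stand at a C6-C2 bond order of 0.33 at the transition state and a C8-N4 bond order of 0.20. The two older bonds, C2-N4 and C8-N9, show a C2-N4 bond order of 1.64 and a C8-N9 bond order of 1.52. Where does this place the saddle point on the path? The two forming bonds have made 27% of their change in bond order on average, and the transition state is early.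

Now for the energies: unless something else is named, barriers are counted from the separated molecules and given in electronic energy, in the gas phase, at B3LYP-D3(BJ)/def2-TZVP//B3LYP-D3(BJ)/def2-SVP. What does it cost to bend each partner into shape? In the calculation, the electronic distortion energy of partner A at B3LYP-D3(BJ)/def2-SVP in the gas phase, 10.9 kcal/mol, is larger than that of partner B, 7.4 kcal/mol. Once bent, the partners meet with an electronic interaction energy of -19.9 kcal/mol between the two distorted partners at the transition state at B3LYP-D3(BJ)/def2-SVP in the gas phase.

How high is the barrier, then? The climb comes out as a barrier that comes to 0.9 kcal/mol above the separated molecules, in electronic energy at B3LYP-D3(BJ)/def2-TZVP//B3LYP-D3(BJ)/def2-SVP in the gas phase. The same saddle point also gives a barrier that comes to 8.4 kcal/mol above the complex of the two partners, in electronic energy at B3LYP-D3(BJ)/def2-TZVP//B3LYP-D3(BJ)/def2-SVP in the gas phase. And where does the step end? It ends with a -60.6 kcal/mol reaction energy between the separate, relaxed molecules of the two sides, in electronic energy at B3LYP-D3(BJ)/def2-TZVP//B3LYP-D3(BJ)/def2-SVP in the gas phase. For steps of this kind the more reliable ωB97M-V/def2-TZVP puts the reaction energy about 11 kcal/mol lower than B3LYP-D3(BJ)/def2-TZVP does, which would make it about -72 kcal/mol for this step.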